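`C[C@@H:8]1[CH:6]=[C:9](Oc2ccccc2)[CH2:7][N:3]=[N:4]1`

The bonds at stake are C8-N4, C7-N3, C8-C6, C9-C7, N3-N4 and C6-C9, all of them in the reaction `C[C@@H:8]1[CH:6]=[C:9](Oc2ccccc2)[CH2:7][N:3]=[N:4]1>>C/[CH:8]=[CH:6]/[C:9](Oc1ccccc1)=[CH2:7].[N:3]#[N:4]`. As drawn, from left to right, this step is a retro-Diels-Alder loss of dinitrogen from a 3,6-dihydropyridazine to a diene. The reactant, `C[C@@H:8]1[CH:6]=[C:9](Oc2ccccc2)[CH2:7][N:3]=[N:4]1`, is a six-membered ring of four carbon atoms and two nitrogen atoms, read round the ring as C8, C6, C9, C7, N3, N4. N3 and N4 are joined by a double bond, with N4 bonded to C8 and N3 bonded to C7. C8 is a stereocentre and bears a methyl group and a hydrogen. C6 bears one hydrogen and is joined to C9 by the carbon-carbon double bond of the ring. C9 bears a phenoxy group through its oxygen, and the phenyl ring of that group holds none of the reacting atoms. C7 is a methylene carbon, with two hydrogens, lying between C9 and N3. C8-N4 breaks and C7-N3 breaks, and the six-membered ring is open. N3-N4 rises to a triple bond, which gives dinitrogen, `N#N`. C8-C6 rises to a double bond, C9-C7 rises to a double bond, and C6-C9 drops to a single bond. The carbon chain leaves as the diene `[CH2:7]=[C:9](/[CH:6]=[CH:8]/C)Oc1ccccc1`. In it, the new double bond at C8 is drawn trans, C8 is no longer a stereocentre, C7 is a terminal methylene carbon, and the phenoxy group stands on C9, an inner carbon of the diene. Both barriers count from the reactant at its lowest located minimum, at B3LYP-D3(BJ)/def2-SVP in the gas phase, with geometries and harmonic frequencies of that level; in this class one molecule passes through the saddle point. The energy that vibrations keep at absolute zero, the zero-point energy, differs between starting point and saddle point: that difference is added. This reaction's barrier: 9.2 kcal/mol in electronic energy, 7.3 kcal/mol with zero-point energy; the correction is -1.9 kcal/mol. 337 reactions of the class are counted: their median correction is -1.8 kcal/mol, and four of five run from -2.0 kcal/mol to -1.6 kcal/mol. What to try on a further reaction of the class: take off 1.8 kcal/mol, allow a margin of 0.2 kcal/mol; at least four cases in five stayed inside that. What the median correction gives here, 7.4 kcal/mol, misses the computed 7.3 kcal/mol by 0.1 kcal/mol: inside the margin.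

How often such an estimate holds was counted on some computed cases of the class; for further cases it may hold less often.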